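`C=C/[CH:8]=[N+:9](\C)[CH2-:2].C[C:5]#[CH:6]`

Start with the bonds. C8-C6 forms. C2-C5 forms. Nothing breaks outright. In the drawing, C8-N9 drops to a single bond, and C6-C5 goes from triple to double. I write the whole change down as `C=C/[CH:8]=[N+:9](\C)[CH2-:2].C[C:5]#[CH:6]>>C=C[C@H:8]1[N:9](C)[CH2:2][C:5](C)=[CH:6]1` and keep the labels in view.

Who brings what? By the labels, partner A is `C=C/[CH:8]=[N+:9](/[CH2-:2])C`, which bears C2, C8 and N9, and partner B is `[CH:6]#[C:5]C`, which bears C5 and C6. On partner A, C8 and C2 both hang on N9. N9 is drawn with the positive charge and carries a methyl group. C2 is a methylene end drawn with the negative charge. C8 holds one hydrogen and a vinyl group. On partner B, C5 carries a methyl group and C6 only a hydrogen. The two ends of each partner differ in what they carry.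

I count the atoms that react: C2, N9, C8, C6, C5. They close a ring of five atoms at the transition state. The product `C=C[C@@H:8]1[CH:6]=[C:5](C)[CH2:2][N:9]1C` keeps that ring, with the vinyl group still on C8 and the methyl group on C5.

Now my questions. How close are the two carbon pairs at the saddle point? Has one new bond come further than the other? Where between the two ends does the saddle point lie?

Distances are my opening move. The optimised saddle point shows that C2-C5 at the transition state, 2.39 Å, is shorter than C8-C6, 2.44 Å. For scale, the finished ring has C8-C6 at 1.51 Å at the product end of the path and C2-C5 at 1.51 Å.

Lengths alone do not tell me how much bonding is there. I need bond orders, and I fix the convention: charges are IAO charges and bond orders are Wiberg bond orders in the IAO basis, at B3LYP-D3(BJ)/def2-SVP. On that footing, the bond order of C8-C6 at the transition state, 0.21, and that of C2-C5, 0.24, are about the same. As for progress, C2-C5 and C8-C6 are about equally far along at the transition state. Averaged over the pair, on average the two forming bonds stand at 22% of their change in bond order at the transition state. On the question of position, this is an early transition state. And how does the path run? In the calculation, the path runs in one stage.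

Which partner hands over electrons at this point? The computed charges say that partner A has given up 0.11 e of charge at the transition state.

Now energies, and I fix that convention too: unless something else is named, an energy here is an electronic energy at ωB97X-D/def2-SVP on geometries from B3LYP-D3(BJ)/def2-SVP in the gas phase, and a barrier is counted from the complex of the two partners. How high is the climb? The calculation gives a 6.8 kcal/mol barrier in electronic energy above the complex of the two partners at ωB97X-D/def2-SVP//B3LYP-D3(BJ)/def2-SVP in the gas phase. Does the number depend on the functional? I check the others: on the geometries optimised at B3LYP-D3(BJ)/def2-SVP, the saddle point's and those of the minima on both sides, the barrier in electronic energy above the complex of the two partners in the gas phase comes to 5.8 kcal/mol at B3LYP-D3(BJ)/def2-SVP, 5.1 kcal/mol at B3LYP-D3(BJ)/6-31G(d), 5.7 kcal/mol at M06-2X/6-31G(d), 4.2 kcal/mol at PBE0-D3(BJ)/def2-SVP and 6.8 kcal/mol at ωB97X-D/def2-SVP. Where does the step end? At the ring, with a reaction energy of -80.5 kcal/mol in electronic energy between the minima at the two ends of the path at ωB97X-D/def2-SVP//B3LYP-D3(BJ)/def2-SVP in the gas phase. For steps of this kind the more reliable ωB97M-V/def2-TZVP puts the reaction energy about 4 kcal/mol higher than ωB97X-D/def2-SVP does, which would make it about -76 kcal/mol for this step.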